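Two molecules stand on the left of `CCC[C:3]#[N+:4][S-:8].CO[CH:9]=[CH2:1]>>CCC[C:3]1=[N:4][S:8][C@@H:9](OC)[CH2:1]1`. In the sulfur-bearing molecule, a propyl chain sits on C3, C3 is triply bonded to N4, and N4, with a formal positive charge, carries S8, with a formal negative charge. In the other molecule, a methoxy group sits on C9, and C9 is double-bonded to C1, a methylene end. C1 is joined to C3 and S8 to C9 on the right, so two bonds form, C3-C1 and S8-C9. The triple bond C3-N4 as drawn becomes a double bond, C1-C9 drops to a single bond, and a five-membered ring closes through C3, N4, S8, C9 and C1. The product carries the methoxy group on C9, next to S8, and the propyl chain on C3, next to N4. Its drawing has no formal charges.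

The step drawn here, read from left to right, is a 1,3-dipolar cycloaddition of a nitrile sulfide to an alkene.

The saddle point of this step and the minima on both sides were optimised at B3LYP-D3(BJ)/def2-SVP, and every other level here is a single point on those geometries. How high is the barrier at the geometry's own level, and what does each other level do to that number? What becomes of the reaction energy from level to level? For all that comes below, the level is B3LYP-D3(BJ)/def2-SVP in the gas phase and the energies are given in electronic energy, unless something else is named; a barrier is counted from the separated molecules.

The shifts come ahead of the barriers themselves, and the dispersion term comes ahead of the other levels. At B3LYP-D3(BJ)/def2-SVP, in electronic energy, the D3(BJ) dispersion term lowers the barrier, counted from the separated molecules, by 6.8 kcal/mol. The next level keeps the basis set and replaces the density functional. In electronic energy in the gas phase, the change from B3LYP-D3(BJ)/def2-SVP to ωB97X-D/def2-SVP//B3LYP-D3(BJ)/def2-SVP raises the barrier, counted from the separated molecules, by 4.0 kcal/mol. The last level replaces both density functional and basis set. In electronic energy in the gas phase, the change from B3LYP-D3(BJ)/def2-SVP to PBE0-D3(BJ)/def2-TZVP//B3LYP-D3(BJ)/def2-SVP raises the barrier, counted from the separated molecules, by 1.9 kcal/mol.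

Now the barriers, in the same order. The starting figure is a 3.2 kcal/mol barrier in electronic energy above the separated molecules at B3LYP-D3(BJ)/def2-SVP in the gas phase. The next computed figure is a 10.0 kcal/mol barrier in electronic energy above the separated molecules at B3LYP/def2-SVP//B3LYP-D3(BJ)/def2-SVP in the gas phase. Then comes a 7.2 kcal/mol barrier in electronic energy above the separated molecules at ωB97X-D/def2-SVP//B3LYP-D3(BJ)/def2-SVP in the gas phase. The last level in the row gives a 5.1 kcal/mol barrier in electronic energy above the separated molecules at PBE0-D3(BJ)/def2-TZVP//B3LYP-D3(BJ)/def2-SVP in the gas phase.

The two sides of the step are compared at the same four levels. The calculation gives a reaction energy of -43.0 kcal/mol in electronic energy between the separate, relaxed molecules of the two sides at B3LYP-D3(BJ)/def2-SVP in the gas phase. Next stands a reaction energy of -34.8 kcal/mol in electronic energy between the separate, relaxed molecules of the two sides at B3LYP/def2-SVP//B3LYP-D3(BJ)/def2-SVP in the gas phase. Then comes a reaction energy of -48.4 kcal/mol in electronic energy between the separate, relaxed molecules of the two sides at ωB97X-D/def2-SVP//B3LYP-D3(BJ)/def2-SVP in the gas phase. The last figure is a reaction energy of -49.4 kcal/mol in electronic energy between the separate, relaxed molecules of the two sides at PBE0-D3(BJ)/def2-TZVP//B3LYP-D3(BJ)/def2-SVP in the gas phase.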